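Start with what the forecaster could see: the structures, the bonds that change, the level and the medium. It saw no number of the calculation. You get the same view here: `C[C@H]1[C@H](C=O)[C@:8]2(C)[N:1]=[N:4][C@H:5]1[N:3]=[N:7]2>>C[C@H]1[C@H](C=O)[C:8](C)=[N:1][N:4]=[CH:5]1.[N:3]#[N:7]`. The step drawn here, read from left to right, is a retro-Diels-Alder loss of dinitrogen from the bicyclic adduct of an azine and an alkene.

What can you read off? The cage has two carbon bridgeheads, C8 and C5. C8 carries a methyl group, C5 a hydrogen. Three bridges link them: the nitrogen pair N1 and N4, the nitrogen pair N3 and N7, and a two-carbon bridge bearing a methyl group and an aldehyde group. Which bonds must go? C8-N7 and N3-C5 break, and N3 and N7 leave as dinitrogen. C8-N1 rises to a double bond, C5-N4 rises to a double bond, N7-N3 rises to a triple bond, and N4-N1 drops to a single bond. What stays behind is a six-membered ring of four carbons and two nitrogens.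

How would somebody reason from that alone? The forecaster reasoned that the driving force should be large. The forecaster concluded that the transition state should come early, with both breaking bonds stretched only moderately. And the two bonds against each other? The forecaster argued that C8 should cope better with losing its nitrogen, since it carries the methyl group and no hydrogen. It expected C8-N7 to be stretched further than N3-C5 at the transition state. And the height? The forecaster thought that opening the cage should help, and it reasoned that partly unpairing two sigma bonds in one step should hold the barrier up. The forecaster concluded with one figure for the barrier and one figure for each of the two lengths.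

Now open the calculation. What is the saddle point like? It has a single imaginary frequency of 529i cm-1, and the path has a single stage. Take C8-N7 next. The optimised structures give C8-N7 measuring 1.49 Å at the reactant end of the path and C8-N7 measuring 1.84 Å at the transition state. The forecast of 2.15 Å for C8-N7 came out 0.31 Å too long. On to N3-C5, where the same structures give N3-C5 measuring 1.47 Å at the reactant end of the path and N3-C5 measuring 1.79 Å at the transition state. The forecast of 2.05 Å for N3-C5 came out 0.26 Å too long. And the motion along the imaginary mode? Of the stretching of the two breaking bonds in the imaginary mode, C8-N7 makes up 47%, and of the stretching of the two breaking bonds in the imaginary mode, N3-C5 makes up 53%.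

How far have the bonds come? You need one definition for that: by bond order is meant the Wiberg bond order in the IAO basis, by charge the IAO charge, at B3LYP-D3(BJ)/def2-SVP. At the saddle point you read a C8-N7 bond order of 0.54 at the transition state and an N3-C5 bond order of 0.59. The departing pair of nitrogens shows an N7-N3 bond order of 2.34. In the ring that stays you find a C8-N1 bond order of 1.26, a C5-N4 bond order of 1.26 and an N4-N1 bond order of 1.55. C8-N7 has covered 44% of the way to its product bond order, and N3-C5 has covered 40% of the way to its product bond order. The two breaking bonds have made 42% of their change in bond order on average. As to the look of the saddle point, the blind forecast that the transition state would be early does not hold: the saddle point is central.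

That leaves the energy. One ground rule comes before any figure: barriers are counted from the reactant at its lowest located minimum; unless something else is named they are given in electronic energy, in the gas phase, at B3LYP-D3(BJ)/def2-TZVP//B3LYP-D3(BJ)/def2-SVP. From one side of the step to the other, you have a -37.8 kcal/mol reaction energy in electronic energy between the separate, relaxed molecules of the two sides at B3LYP-D3(BJ)/def2-TZVP//B3LYP-D3(BJ)/def2-SVP in the gas phase. Does the medium move the climb? Going from the gas phase to the SMD (solvation model based on density) continuum model of acetonitrile at B3LYP-D3(BJ)/def2-SVP, in electronic energy, moves the barrier, counted from the reactant at its lowest located minimum, by 0.4 kcal/mol, which counts as about the same. Going from the gas phase to the SMD (solvation model based on density) continuum model of toluene at B3LYP-D3(BJ)/def2-SVP, in electronic energy, moves the barrier, counted from the reactant at its lowest located minimum, by 0.3 kcal/mol, which counts as about the same. And the functional and the basis set? The barrier in electronic energy above the reactant at its lowest located minimum in the gas phase, always with the saddle point and the minima on both sides as optimised at B3LYP-D3(BJ)/def2-SVP, comes to 9.5 kcal/mol at B3LYP-D3(BJ)/def2-SVP, 9.5 kcal/mol at B3LYP-D3(BJ)/6-31G(d), 12.2 kcal/mol at M06-2X/6-31G(d), 13.8 kcal/mol at ωB97X-D/def2-SVP and 8.2 kcal/mol at B3LYP-D3(BJ)/def2-TZVP. The blind forecast of 24.0 kcal/mol for the barrier in electronic energy above the reactant at its lowest located minimum at B3LYP-D3(BJ)/def2-TZVP//B3LYP-D3(BJ)/def2-SVP in the gas phase came out 15.8 kcal/mol too high.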